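`COc1ccc([N+:2]([BH3-:5])=[CH2:8])cc1>>COc1ccc([N:2]([BH2:5])[CH3:8])cc1`

`CC(C)[N+:2]([BH3-:5])=[CH2:8]>>CC(C)[N:2]([BH2:5])[CH3:8]`

The pair shown is made of two reactions of a single class: each time, from left to right as drawn, a hydride shift from boron to carbon in the Lewis adduct of a borane and an imine.

The single change between the two structures is the group on N2: the 4-methoxyphenyl member carries a 4-methoxyphenyl group there, the isopropyl member an isopropyl group. On the left-hand side of each reaction stands one molecule in which N2 bears a formal positive charge and is joined to B5 by a single bond and to C8 by a double bond; B5 bears a formal negative charge and three hydrogens, H5 among them, and C8 is a methylene end. On the right-hand side stands one neutral molecule. For both members, H5-C8 is the new bond, and C8 is a methyl carbon on the right-hand side. B5-H5 is lost, with two hydrogens remaining on B5, and C8-N2 drops to a single bond. The changed group sits on N2 on both sides of each reaction, on an atom whose bonds change. In the 4-methoxyphenyl member a ring carbon is bound to N2, and the methoxy oxygen stands further off, at the ring position opposite that carbon. In the isopropyl member the carbon bound to N2 is the one that carries the two methyl groups.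

Lower means more negative or less positive, and a lower member is named only where the two differ by more than 1.0 kcal/mol; a reaction energy is, for both members, the difference between the reactant and the product, each at its lowest located minimum, left-hand side subtracted from right-hand side; in the solvent model no structure is relaxed again: reactants and products stand as optimised in the gas phase; neither the kind of energy nor the level changes: each number is an electronic reaction energy at B3LYP-D3(BJ)/def2-SVP.

For the reaction energy in the gas phase the calculation returns -30.4 kcal/mol for the 4-methoxyphenyl member and -29.3 kcal/mol for the isopropyl member: the 4-methoxyphenyl member is lower in reaction energy by 1.1 kcal/mol.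

In a conductor-like polarizable continuum model of acetonitrile the 4-methoxyphenyl member shows a reaction energy of -24.4 kcal/mol, the isopropyl member one of -22.5 kcal/mol: a difference of 1.9 kcal/mol, and the 4-methoxyphenyl member lies lower.

The isopropyl member's reaction energy less the 4-methoxyphenyl member's equals the energy of an exchange on paper, in which the isopropyl member's reaction runs forwards and the 4-methoxyphenyl member's backwards.

Between the gas phase and the conductor-like model of acetonitrile the shifts in reaction energy are +6.0 kcal/mol for the 4-methoxyphenyl member, +6.8 kcal/mol for the isopropyl member: the difference goes from +1.1 kcal/mol to +1.9 kcal/mol, a change of 0.8 kcal/mol.

The count for this class covers 130 pairs built from 95 reactions: signs aside, the median is 5.9 kcal/mol for a reaction energy's shift and 0.6 kcal/mol for a difference's change, and 1.0 kcal/mol bounds the change in eight pairs out of ten; ranking is possible in the gas phase for 86 pairs: in the conductor-like model of acetonitrile the ranking comes out the same in 75, opposite in none, too close to call in 11; this pair is one of the pairs counted for the class.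

For a pair of the class that was not counted, carry the difference in the gas phase over unchanged; eight times out of ten the difference in the conductor-like model of acetonitrile lies within 1.0 kcal/mol of that; in 75 of the 86 ranked pairs the lower member stays the same; a difference changes by 0.6 kcal/mol in the median, a reaction energy on its own shifts by 5.9 kcal/mol: at least twice as much; the 1.0 kcal/mol reflects how the differences scatter, not how accurate the continuum model is.

In this pair the difference changes by 0.8 kcal/mol, within the rule's 1.0 kcal/mol; and the 4-methoxyphenyl member keeps the lower reaction energy from the gas phase to the conductor-like model of acetonitrile.

How often such an estimate holds was counted on some computed cases of the class; for further cases it may hold less often.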